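Start with the drawing: `C1CC1/[CH:2]=[CH:7]/[CH:5]=[CH2:4].CO/[CH:8]=[CH:1]/C#N>>CO[C@@H:8]1[C@H:2](C2CC2)[CH:7]=[CH:5][CH2:4][C@H:1]1C#N`. The cyclopropyl group sits on C2, at one end of the chain C2, C7, C5, C4, and C4 at the other end is a bare methylene end. On the second molecule, C8 carries the methoxy group and C1 carries the cyano group.

As drawn, from left to right, this step is a Diels-Alder reaction.

Reading the two sides against each other, C4-C1 forms and C2-C8 forms. C5-C7 rises to a double bond. C4-C5, C7-C2 and C1-C8 each drops to a single bond. The transition state is exo, with the cyano group as the reference group, and its reacting atoms form a ring of six atoms.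

How high should the climb be? The forecaster reasoned that a terminally substituted diene must first reach the s-cis shape, and it judged the partners only moderately activated. Those two points should fix the height of the barrier. The forecaster also reasoned that the whole step would trade two pi bonds for two sigma bonds. Loss of conjugation with the methoxy and cyano groups should give back some of that gain.

Now to the calculation. Here the level is ωB97M-V/def2-TZVP//B3LYP-D3(BJ)/def2-SVP in the gas phase, energies are told in electronic energy and a barrier is measured from the separated molecules, save where something else is named. For this saddle point the calculation finds a 26.1 kcal/mol barrier at ωB97M-V/def2-TZVP//B3LYP-D3(BJ)/def2-SVP in the gas phase, in electronic energy, above the separated molecules. The blind forecast of 23.0 kcal/mol for the barrier in electronic energy above the separated molecules at ωB97M-V/def2-TZVP//B3LYP-D3(BJ)/def2-SVP in the gas phase proved 3.1 kcal/mol too low.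

That is one way of quoting the barrier, and a chemist planning a reaction will meet others for the same saddle point. Zero-point energy is the vibrational energy a molecule keeps even at absolute zero, which the bare electronic energy leaves out. Counting it in brings a 27.5 kcal/mol barrier at ωB97M-V/def2-TZVP//B3LYP-D3(BJ)/def2-SVP in the gas phase, in electronic energy with zero-point energy, above the separated molecules. The thermal correction then brings a 26.7 kcal/mol barrier at ωB97M-V/def2-TZVP//B3LYP-D3(BJ)/def2-SVP in the gas phase, in enthalpy, above the separated molecules.

The next kind of energy on the list gives a 40.9 kcal/mol barrier at ωB97M-V/def2-TZVP//B3LYP-D3(BJ)/def2-SVP in the gas phase, in free energy (harmonic, 1 atm), above the separated molecules. At B3LYP-D3(BJ)/def2-SVP in the gas phase, free energy (harmonic, 1 atm) in place of electronic energy raises the barrier, counted from the separated molecules, by 14.8 kcal/mol. A different handling of the soft vibrations leaves a 41.5 kcal/mol barrier at ωB97M-V/def2-TZVP//B3LYP-D3(BJ)/def2-SVP in the gas phase, in free energy (low modes after Grimme, 1 atm), above the separated molecules. A change of standard state brings a 39.0 kcal/mol barrier at ωB97M-V/def2-TZVP//B3LYP-D3(BJ)/def2-SVP in the gas phase, in free energy (harmonic, 1 M), above the separated molecules, next to a 39.6 kcal/mol barrier at ωB97M-V/def2-TZVP//B3LYP-D3(BJ)/def2-SVP in the gas phase, in free energy (low modes after Grimme, 1 M), above the separated molecules.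

Where does the step lead? The path ends at a reaction energy of -28.1 kcal/mol at ωB97M-V/def2-TZVP//B3LYP-D3(BJ)/def2-SVP in the gas phase, in electronic energy, between the minima at the two ends of the path. The geometry method gives a reaction energy of -22.0 kcal/mol at B3LYP-D3(BJ)/def2-SVP in the gas phase, in electronic energy, between the minima at the two ends of the path. The two sides show a reaction energy of -39.1 kcal/mol at ωB97M-V/def2-TZVP//B3LYP-D3(BJ)/def2-SVP in the gas phase, in electronic energy, between the separate, relaxed molecules of the two sides. The blind forecast of -36.0 kcal/mol for the reaction energy in electronic energy between the separate, relaxed molecules of the two sides at ωB97M-V/def2-TZVP//B3LYP-D3(BJ)/def2-SVP in the gas phase proved 3.1 kcal/mol too high.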